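Start with what the forecaster could see, and what stayed hidden. You have the reactant `O[C@@:5]12CO[C@@H:8]1[CH2:9]2` and the product `O[C:5]1=[CH:9][CH2:8]OC1`, and the list of bonds that change. No energy and no geometry of the saddle point was on view. Read the drawing with me. C5, C8 and C9 make a three-membered ring, and C5-C8 is also an edge of the four-membered ring that holds the ether oxygen. C5 carries the hydroxyl group. In the product the ring has five members. C5-C8 breaks, C9-H9 breaks, C8-H9 forms, and C5-C9 rises to a double bond.

What did the forecaster make of that? The forecaster reasoned that C5-C8 is shared by both small rings and that its opening should release what both rings store. It thought that the hydroxyl group would steady the developing character on C5, and that the ring oxygen would do the same for C8. The forecaster concluded that C5-C8 could stretch at small cost before H9 starts to move. The forecaster pictured a saddle point with C5-C8 largely open, while C9-H9 was expected to be stretched only moderately. For the barrier, the forecaster judged such ring openings to be demanding, but it reasoned that the two oxygen neighbours should bring the value down. The forecaster argued that the heavy-atom framework would already look like the product while H9 is in flight, so it expected a late transition state.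

Now to the optimised saddle point, where the reacting atoms form a ring of four atoms. How long is the bond from which the hydrogen leaves? The calculation finds C9-H9 measuring 1.09 Å at the reactant end of the path and C9-H9 measuring 1.43 Å at the transition state. The forecast of 1.30 Å for C9-H9 was 0.13 Å too short, which counts as a hit. And the bond between the two ring carbons? The computed structures show C5-C8 measuring 1.50 Å at the reactant end of the path and C5-C8 measuring 1.54 Å at the transition state. On this distance, the forecast of 2.25 Å for C5-C8 was 0.71 Å too long.

How far has each bond come? A word on terms: by bond order is meant the Wiberg bond order in the IAO basis, by charge the IAO charge, at B3LYP-D3(BJ)/def2-SVP. In these terms, C9-H9 stands at 65% of its change in bond order at the transition state, and C5-C8 stands at 9% of its change in bond order. For the new bond to hydrogen, C8-H9 stands at 61% of its change in bond order. Over the set, the three forming and breaking bonds have made 45% of their change in bond order on average. Where does that put the saddle point on the path? The blind forecast that the transition state would be late does not hold: this is a central transition state.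

That leaves the height. A convention comes with it: what follows is electronic energy at ωB97M-V/def2-TZVP on geometries from B3LYP-D3(BJ)/def2-SVP in the gas phase wherever nothing else is named, with each barrier counted from the minimum at the reactant end of the path. The step ends with a -32.5 kcal/mol reaction energy in electronic energy between the minima at the two ends of the path at ωB97M-V/def2-TZVP//B3LYP-D3(BJ)/def2-SVP in the gas phase. The climb comes out as a barrier in electronic energy above the minimum at the reactant end of the path at ωB97M-V/def2-TZVP//B3LYP-D3(BJ)/def2-SVP in the gas phase that comes to 60.9 kcal/mol. Against that value, the blind forecast of 38.0 kcal/mol for the barrier in electronic energy above the minimum at the reactant end of the path at ωB97M-V/def2-TZVP//B3LYP-D3(BJ)/def2-SVP in the gas phase was 22.9 kcal/mol too low.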